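`C[N+:8](C)([O-:9])[CH2:5]/[CH:2]=[CH:1]/c1ccc(Br)cc1>>C[N:8](C)[O:9][C@H:1](c1ccc(Br)cc1)[CH:2]=[CH2:5]`

`C[N+:8](C)([O-:9])[CH2:5]/[CH:2]=[CH:1]/C1CC1>>C[N:8](C)[O:9][C@@H:1](C1CC1)[CH:2]=[CH2:5]`

Each of the two reactions drawn here, read from left to right, is a [2,3]-Meisenheimer rearrangement of an allylic amine oxide.

A single group separates the two structures: the 4-bromophenyl member carries a 4-bromophenyl ring on C1, and the cyclopropyl member carries a cyclopropyl ring on that same atom. C1 gains a bond in the reaction, and the changed group stands directly on it. In the 4-bromophenyl member the bromine stands para to the ring carbon bonded to C1. The rest of the two reactants is alike. Each holds a positively charged nitrogen, N8, that bears two methyl groups, the negatively charged oxygen O9 and the methylene carbon C5. C5 is bonded to C2, and C2 is double-bonded to C1, with the double bond drawn trans. In both reactions the C1-O9 bond forms and the C5-N8 bond breaks. The C1-C2 bond drops to a single bond, and the C2-C5 bond rises to a double bond. The nitrogen-oxygen bond and the two methyl groups on nitrogen stay in place. The products carry no formal charges. In each, a dimethylamino group is bonded through O9 to C1, and C1 bears a hydrogen, the group that differs between the members, and a vinyl group made up of C2 and C5. C1 is now a stereocentre, and each product is drawn as a single enantiomer.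

The numbers compared are electronic energies in the gas phase; one set of geometries, from B3LYP-D3(BJ)/def2-SVP, serves both levels; gaps of 1.0 kcal/mol or less are left uncalled; both members' barriers are counted from the reactant at its lowest located minimum.

The barriers at B3LYP-D3(BJ)/def2-SVP are 10.3 kcal/mol for the 4-bromophenyl member and 9.9 kcal/mol for the cyclopropyl member; at 0.4 kcal/mol apart the two are too close to call.

At ωB97M-V/def2-TZVP the barrier is 22.1 kcal/mol for the 4-bromophenyl member and 20.1 kcal/mol for the cyclopropyl member; the cyclopropyl member's is the lower by 2.0 kcal/mol.

The barriers move by +11.8 kcal/mol for the 4-bromophenyl member and by +10.2 kcal/mol for the cyclopropyl member between B3LYP-D3(BJ)/def2-SVP and ωB97M-V/def2-TZVP; taken as the cyclopropyl member's barrier less the 4-bromophenyl member's, the gap is -0.4 kcal/mol at B3LYP-D3(BJ)/def2-SVP and -2.0 kcal/mol at ωB97M-V/def2-TZVP, a move of 1.6 kcal/mol.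

Taking the counted pairs of the class together, 128 pairs of 81 reactions, a gap moves by 1.1 kcal/mol in the median where a barrier moves by 11.0 kcal/mol (sizes alone), and by 1.8 kcal/mol or less in eight pairs of ten; of the 64 pairs with a called gap at B3LYP-D3(BJ)/def2-SVP the order is the same at ωB97M-V/def2-TZVP for 54, the other way round for none and too close to call for 10; this pair is among those counted.

Should a further pair of this class come up, carry the gap over from B3LYP-D3(BJ)/def2-SVP to ωB97M-V/def2-TZVP unchanged and allow 1.8 kcal/mol, which covers eight cases of ten; against a gap's 1.1 kcal/mol, a barrier's own median move is 11.0 kcal/mol: twice as much or more; these numbers are on the change of level alone, not on how true either level is.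

For this pair the gap's move is 1.6 kcal/mol: within the 1.8 kcal/mol that covers eight cases of ten; at B3LYP-D3(BJ)/def2-SVP the two are too close to call; at ωB97M-V/def2-TZVP the cyclopropyl member has the lower barrier.

How often such an estimate holds was counted on some computed cases of the class; for further cases it may hold less often.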